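What sits on the reacting atoms, and what has to be known about them before any number is trusted? The step as drawn is `CC(=O)/[CH:3]=[N+:8](\C)[CH2-:6].CN(C)[CH:7]=[CH2:9]>>CC(=O)[C@@H:3]1[N:8](C)[CH2:6][C@H:7](N(C)C)[CH2:9]1`. In the left molecule, C3 carries a carbonyl group that ends in a methyl group, and it is joined to N8 by a double bond. N8 holds the formal positive charge and a methyl group. Next to it, C6 is a methylene end with the formal negative charge. In the right molecule, C7 carries the dimethylamino group and C9 is a methylene end. Two bonds form, C3-C9 and C6-C7, and C9-C7 and C3-N8 each drop to a single bond. The product is a five-membered ring that holds N8, with the carbonyl group on C3 and the dimethylamino group on C7.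

As drawn, from left to right, this step is a 1,3-dipolar cycloaddition of an azomethine ylide to an alkene.

The saddle point of this step has the endo shape, and the carbonyl group on C3 is s-cis. This saddle point and the minima on both sides were optimised at B3LYP-D3(BJ)/def2-SVP; every other level is a single point on those geometries. How high is the barrier at the geometry's own level? What do the other levels give on the same structures, and how large is each shift?

Here the level is B3LYP-D3(BJ)/def2-SVP in the gas phase, energies are told in electronic energy and a barrier is measured from the separated molecules, save where something else is named. For the geometry's own level the calculation arrives at a barrier of 7.0 kcal/mol in electronic energy above the separated molecules at B3LYP-D3(BJ)/def2-SVP in the gas phase. Is that number tied to its level? One single point yields a barrier of 17.3 kcal/mol in electronic energy above the separated molecules at B3LYP/def2-SVP//B3LYP-D3(BJ)/def2-SVP in the gas phase. The second single point yields a barrier of 5.4 kcal/mol in electronic energy above the separated molecules at PBE0-D3(BJ)/def2-SVP//B3LYP-D3(BJ)/def2-SVP in the gas phase.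

And the energy of the whole step, from one side of the arrow to the other? The geometry's own level has a reaction energy of -46.5 kcal/mol in electronic energy between the separate, relaxed molecules of the two sides at B3LYP-D3(BJ)/def2-SVP in the gas phase. The first single point brings a reaction energy of -37.0 kcal/mol in electronic energy between the separate, relaxed molecules of the two sides at B3LYP/def2-SVP//B3LYP-D3(BJ)/def2-SVP in the gas phase. The second single point brings a reaction energy of -55.9 kcal/mol in electronic energy between the separate, relaxed molecules of the two sides at PBE0-D3(BJ)/def2-SVP//B3LYP-D3(BJ)/def2-SVP in the gas phase.

Now the shifts, one level at a time. What does the dispersion term do to the barrier? At B3LYP-D3(BJ)/def2-SVP, in electronic energy, the D3(BJ) dispersion term lowers the barrier, counted from the separated molecules, by 10.3 kcal/mol. And what separates the second single point from the geometry's own level? From B3LYP-D3(BJ)/def2-SVP to PBE0-D3(BJ)/def2-SVP//B3LYP-D3(BJ)/def2-SVP the barrier, counted from the separated molecules, falls by 1.6 kcal/mol; both barriers are in electronic energy in the gas phase.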